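Look at what the forecaster had in front of it: the two structures, the bonds that change, the level, the medium and what was being asked. What it did not have was any number from the calculation. You start from the same place. Here is the step as drawn: `COc1ccccc1[C:2](=O)[O:8]/[CH:3]=[CH:9]\[C:1](C)=[O:7]>>COc1ccccc1[C:2](=O)[O:7]/[C:1](C)=[CH:9]\[CH:3]=[O:8]`.

What do you see on the left? C2 is the carbonyl carbon of an ester, it carries the ring with the methoxy group, and it is bonded to O8. From O8 the chain runs to C3, across a double bond to C9, and on to C1, which carries a methyl group and is double-bonded to the ketone oxygen O7. And on the right? C2 now sits on O7, and C3 has become an aldehyde carbon. O7-C2 forms and O8-C2 breaks. C1-C9 rises to a double bond and C3-O8 rises to a double bond, while O7-C1 drops to a single bond and C9-C3 drops to a single bond. The step drawn here, read from left to right, is a 1,5-shift of an acyl group between the two oxygens of an enol ester of a 1,3-dicarbonyl compound.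

So what would you guess from the drawing alone? The forecaster reasoned that the Z double bond already held O8 and the ketone oxygen on the same side. It reasoned that bringing them to C2 would cost little reorganization. The forecaster thought that C2 could share its bonding between the two oxygens, and that no radicals or ions would be needed. It expected a stabilized acyl carbon and a preorganized chain to give one concerted shift with a definite barrier. It expected O7-C2 and O8-C2 to be partial bonds of close length at the transition state. The forecaster judged that trading a conjugated ketone for a conjugated aldehyde would be slightly uphill. It concluded that the transition state should be central.

Now to the calculation. Is there a saddle point for this shift? The optimised structure has a single imaginary frequency of 390i cm-1, and the path runs in one stage.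

Next, the energy. Energies are given in electronic energy at ωB97M-V/def2-TZVP//B3LYP-D3(BJ)/def2-SVP in the gas phase, unless something else is named, and a barrier is counted from the reactant at its lowest located minimum. Before the height itself, what does a continuum medium do to it? Going from the gas phase to the SMD (solvation model based on density) continuum model of toluene at B3LYP-D3(BJ)/def2-SVP, in electronic energy, moves the barrier, counted from the reactant at its lowest located minimum, by 0.1 kcal/mol, which counts as about the same. Next to that, going from the gas phase to the SMD (solvation model based on density) continuum model of acetonitrile at B3LYP-D3(BJ)/def2-SVP, in electronic energy, moves the barrier, counted from the reactant at its lowest located minimum, by 0.8 kcal/mol, which counts as about the same. How high is the climb, then? Keeping the structures of the saddle point and of the minima on both sides as B3LYP-D3(BJ)/def2-SVP gave them, the barrier in electronic energy above the reactant at its lowest located minimum in the gas phase is 17.1 kcal/mol at B3LYP-D3(BJ)/def2-SVP, 22.4 kcal/mol at M06-2X/def2-TZVP, 19.7 kcal/mol at ωB97X-D/def2-SVP, 21.2 kcal/mol at ωB97X-D/def2-TZVP and 19.4 kcal/mol at ωB97M-V/def2-TZVP. The blind forecast of 29.0 kcal/mol for the barrier in electronic energy above the reactant at its lowest located minimum at ωB97M-V/def2-TZVP//B3LYP-D3(BJ)/def2-SVP in the gas phase lies 9.6 kcal/mol over the calculated value.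

Turn now to the two bonds at C2. Take the bond to O8 and you see O8-C2 at 1.39 Å at the reactant end of the path. Follow it along the path and you reach O8-C2 at 1.75 Å at the transition state. The forecast of 2.03 Å for O8-C2 is 0.28 Å longer than the calculated value.

Now the bond that forms. Here you find O7-C2 at 1.38 Å at the product end of the path. Trace it back along the path and there is O7-C2 at 1.75 Å at the transition state. The forecast of 1.98 Å for O7-C2 is 0.23 Å longer than the calculated value. O7-C2 at the transition state, 1.75 Å, and O8-C2, 1.75 Å, are about the same.

What about the electrons? Charges are IAO charges and bond orders are Wiberg bond orders in the IAO basis, at B3LYP-D3(BJ)/def2-SVP. On the oxygen leaving C2, compare O8 with a charge of -0.30 e at the reactant end of the path and O8 with a charge of -0.36 e at the transition state. On the other oxygen, set O7 with a charge of -0.42 e at the reactant end of the path beside O7 with a charge of -0.37 e at the transition state. The acyl carbon itself shows C2 with a charge of 0.53 e at the reactant end of the path and C2 with a charge of 0.54 e at the transition state.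

How far have the bonds come? Inside the chain, the structure carries a C1-C9 bond order of 1.33 and a C9-C3 bond order of 1.39. At its two oxygen ends you read a C3-O8 bond order of 1.45 and an O7-C1 bond order of 1.43. At C2 you have an O7-C2 bond order of 0.47 and an O8-C2 bond order of 0.47. O7-C2 stands at 47% of its change in bond order, and O8-C2 stands at 52% of its change in bond order. On average the two forming and breaking bonds stand at 49% of their change in bond order, with a synchronicity of 0.96 at the transition state. Along the path O8-C2 and O7-C2 change together. The blind forecast that the transition state would be central holds: this is a central transition state.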